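`[CH2:3]=[N+:8]=[N-:6].C[Si](C)(C)[C:4](C)=[CH2:9]`

Student: When diazomethane adds to this vinylsilane, what happens to the bonds along the way, and how high is the climb?

Start with the bonds that have to be made: C3-C9 forms and N6-C4 forms. No bond is broken outright. The two reactants are `[CH2:3]=[N+:8]=[N-:6]` and `C[Si](C)(C)[C:4](C)=[CH2:9]`, and the product is `C[Si](C)(C)[C@:4]1(C)[N:6]=[N:8][CH2:3][CH2:9]1`. Read the labels with care. C3 is the methylene carbon of the diazo compound, N8 is the middle nitrogen with the formal positive charge, and N6 is the terminal nitrogen with the formal negative charge. In the alkene, C9 is the unsubstituted methylene end, and C4 carries both the methyl group and the trimethylsilyl group. The terminal nitrogen therefore ends up on the substituted carbon, and the two methylene groups become neighbours. The product is a ring of five atoms as drawn, with a nitrogen-nitrogen double bond in it. C9-C4 drops to a single bond, and so does C3-N8.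

At the saddle point the reacting atoms C3, N8, N6, C4 and C9 form a ring of five atoms. That leaves several questions open. Does the path contain an intermediate? Where on it does the transition state lie? How long are the two new bonds there, and how long are they once the energy has gone past the top? How high is the barrier?

Two conventions are needed for what comes next. On the bonds, the bond orders are of Wiberg's kind, in the IAO basis. On the energies, the level is B3LYP-D3(BJ)/def2-SVP in the gas phase and the energies are given in electronic energy, unless something else is named; a barrier is counted from the complex of the two partners.

Now the shape of the path: the path runs in one stage. As for the position of the top, judged by how far the bond changes have come, the transition state is early.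

Look at the molecule at that top, at the two gaps across which C3 meets C9 and N6 meets C4. 35% into the stretch of the path in which the bonds change, the electronic energy at B3LYP-D3(BJ)/def2-SVP in the gas phase stands at 15.7 kcal/mol above the complex of the two partners; C3-C9 is 2.21 Å long (bond order 0.37), N6-C4 is 2.39 Å long (0.26).

How far along does each new bond reach the midpoint of its change? In the calculation, C3-C9 reaches half of its change at 42% of the stretch of the path in which the bonds change, and N6-C4 reaches half of its change at 53% of that stretch.

Next, look at the same two distances at a place beyond the top, where the ring is closing. 73% into the stretch of the path in which the bonds change, the electronic energy at B3LYP-D3(BJ)/def2-SVP in the gas phase stands at 8.0 kcal/mol below the complex of the two partners; C3-C9 is 1.66 Å long (bond order 0.92), N6-C4 is 2.03 Å long (0.67).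

What remains is the height of the climb. The path's own level yields a barrier in electronic energy above the complex of the two partners at B3LYP-D3(BJ)/def2-SVP in the gas phase that comes to 15.7 kcal/mol. A single-point energy on the same geometries gives a barrier in electronic energy above the complex of the two partners at ωB97M-V/def2-TZVP//B3LYP-D3(BJ)/def2-SVP in the gas phase that comes to 18.2 kcal/mol.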